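`Cl[C:8]([CH:4]=[CH2:2])=[CH2:1].COC(=O)[CH:6]=[CH2:7]`

Student: When somebody quotes "the barrier" of this cycloaddition, which number is meant?

Tutor: Start with the ring in which the bonds change, a ring of six reacting atoms: C1, C8, C4, C2, C6 and C7. Four of them come from the diene `[CH2:2]=[CH:4][C:8](=[CH2:1])Cl`, which carries its chlorine on C8 and reacts in the s-cis shape. The other two, C6 and C7, come from the acrylate `[CH2:7]=[CH:6]C(=O)OC`, where C6 bears the ester group. Written out with labels, the step is `Cl[C:8]([CH:4]=[CH2:2])=[CH2:1].COC(=O)[CH:6]=[CH2:7]>>COC(=O)[C@@H:6]1[CH2:2][CH:4]=[C:8](Cl)[CH2:1][CH2:7]1`, and the saddle point is the exo one. Two bonds form: C2-C6 forms, and C1-C7 forms. Within the diene, C2-C4 drops to a single bond, C8-C1 drops to a single bond, and C4-C8 rises to a double bond. In the acrylate, C6-C7 drops to a single bond. The product `COC(=O)[C@@H:6]1[CH2:2][CH:4]=[C:8](Cl)[CH2:1][CH2:7]1` is a cyclohexene with the chlorine still on C8.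

That is one saddle point. How high does it stand, and above what? A convention is needed before any energy: what follows is electronic energy at ωB97M-V/def2-TZVP on geometries from B3LYP-D3(BJ)/def2-SVP in the gas phase wherever nothing else is named, with each barrier counted from the separated molecules. Under that convention the calculation gives a 16.7 kcal/mol barrier in electronic energy above the separated molecules at ωB97M-V/def2-TZVP//B3LYP-D3(BJ)/def2-SVP in the gas phase.

Now the starting point of the count. From where else can the climb be counted when two partners meet? The same saddle point shows a 19.0 kcal/mol barrier in electronic energy above the complex of the two partners at ωB97M-V/def2-TZVP//B3LYP-D3(BJ)/def2-SVP in the gas phase. How far apart do the two zeros lie at the level that supplied the geometries? There, counted from the complex of the two partners the barrier in electronic energy at B3LYP-D3(BJ)/def2-SVP in the gas phase is 3.5 kcal/mol higher than counted from the separated molecules. Keep basis-set superposition in mind: with a double-zeta basis, partners that sit close use each other's basis functions, so the complex and the saddle point both come out a few kcal/mol too low relative to the separated molecules.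

Next, the level of theory. What does each one give when every structure is left untouched? The side-by-side view is this: keeping the structures of the saddle point and of the minima on both sides as B3LYP-D3(BJ)/def2-SVP gave them, the barrier in electronic energy above the separated molecules in the gas phase is 10.0 kcal/mol at B3LYP-D3(BJ)/def2-SVP, 15.5 kcal/mol at M06-2X/def2-TZVP, 14.2 kcal/mol at ωB97X-D/def2-SVP and 16.7 kcal/mol at ωB97M-V/def2-TZVP. Taken as shifts, set against B3LYP-D3(BJ)/def2-SVP, ωB97X-D/def2-SVP//B3LYP-D3(BJ)/def2-SVP raises the barrier, counted from the separated molecules, by 4.1 kcal/mol, both in electronic energy in the gas phase. Likewise, set against B3LYP-D3(BJ)/def2-SVP, M06-2X/def2-TZVP//B3LYP-D3(BJ)/def2-SVP raises the barrier, counted from the separated molecules, by 5.5 kcal/mol, both in electronic energy in the gas phase.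

What remains is the medium around the molecules. For the first continuum, going from the gas phase to a conductor-like polarizable continuum model of toluene at B3LYP-D3(BJ)/def2-SVP, in electronic energy, moves the barrier, counted from the separated molecules, by 0.5 kcal/mol, which counts as about the same. For the second, going from the gas phase to a conductor-like polarizable continuum model of acetonitrile at B3LYP-D3(BJ)/def2-SVP, in electronic energy, moves the barrier, counted from the separated molecules, by 0.9 kcal/mol, which counts as about the same.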